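Read as drawn, the two reactions share one partner, the aldehyde `N#Cc1cccc([CH:9]=[O:1])c1`, whose carbonyl carbon C9 carries the cyanophenyl ring and whose oxygen is O1. The other partner is a diene, and it alone differs. In the methyl member it is `C=C/C=C/C`, and the reaction runs `C/[CH:3]=[CH:6]/[CH:2]=[CH2:7].N#Cc1cccc([CH:9]=[O:1])c1>>C[C@@H:3]1[CH:6]=[CH:2][CH2:7][C@H:9](c2cccc(C#N)c2)[O:1]1`. In the hydrogen member it is `C=CC=C`, and the reaction runs `[CH2:7]=[CH:2][CH:6]=[CH2:3].N#Cc1cccc([CH:9]=[O:1])c1>>N#Cc1cccc([C@H:9]2[CH2:7][CH:2]=[CH:6][CH2:3][O:1]2)c1`.

In both, the diene chain runs C7, C2, C6, C3, with C7 a methylene end. Two bonds form, C7-C9 and C3-O1, and a six-membered ring closes. C9-O1, C7-C2 and C6-C3 each drop to a single bond, and C2-C6 rises to a double bond. The one change stands on C3, the diene end that gains the bond to O1: a methyl group in one member, a hydrogen atom in its place in the other. The group thus sits on an atom that gains a bond, and C7 stands at the opposite end of the diene.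

From these structures the forecaster expected C7 of the diene to attack the carbonyl carbon C9. It reasoned that a methyl group on C3 would increase the nucleophilicity of C7. The forecaster thought that the same group would stabilize a partial positive charge at C3. The forecaster judged that the cost of placing the methyl group near the incoming oxygen would be minor. The forecaster concluded that the methyl member would have the lower barrier and that the methyl group's place away from C7 would limit the gap.

What follows is electronic energy at ωB97M-V/def2-TZVP on geometries from B3LYP-D3(BJ)/def2-SVP in the gas phase, with each barrier counted from the separated molecules, wherever nothing else is named. The blind forecast that the methyl member would have the lower barrier holds: the barrier in electronic energy above the separated molecules at ωB97M-V/def2-TZVP//B3LYP-D3(BJ)/def2-SVP in the gas phase for the methyl member, 20.5 kcal/mol, is lower than that for the hydrogen member, 24.3 kcal/mol. As to the size of the gap, the blind forecast of 1.5 kcal/mol for the gap by which the methyl member would lie below the other, both barriers taken in electronic energy above the separated molecules at ωB97M-V/def2-TZVP//B3LYP-D3(BJ)/def2-SVP in the gas phase, came out 2.3 kcal/mol too small. Across the pair, the barrier in electronic energy above the separated molecules at ωB97M-V/def2-TZVP//B3LYP-D3(BJ)/def2-SVP in the gas phase of the methyl member lies 3.8 kcal/mol below that of the hydrogen member.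

Each transition state can now be taken atom by atom, beginning where the group is attached. Charges are IAO charges and bond orders are Wiberg bond orders in the IAO basis, at B3LYP-D3(BJ)/def2-SVP. At that atom, the charge on C3 at the transition state of the methyl member, 0.04 e, is more positive than that at the transition state of the hydrogen member, -0.12 e. At the partner atom of the new carbon-oxygen bond, the charge on O1 at the transition state of the hydrogen member, -0.43 e, is more positive than that at the transition state of the methyl member, -0.46 e.

Turning to the two forming bonds, at the transition state of the hydrogen member, C7-C9 and C3-O1 are about equally far along. How evenly the bonds change in each member is the next question, and the synchronicity at the transition state of the methyl member, 0.90, is smaller than that at the transition state of the hydrogen member, 0.96. The two members are about the same in the mean share of their change in bond order that the two forming bonds have made, the charge on C7 and the charge on C9, all at the transition state. On the position along the path, the transition state is central in both members.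

The step ends in the closed ring, and the reaction energy in electronic energy between the separate, relaxed molecules of the two sides at ωB97M-V/def2-TZVP//B3LYP-D3(BJ)/def2-SVP in the gas phase for the methyl member, -26.9 kcal/mol, is lower than that for the hydrogen member, -25.6 kcal/mol. Finally, the barrier in electronic energy above the separated molecules at B3LYP-D3(BJ)/def2-SVP in the gas phase for the hydrogen member, 19.2 kcal/mol, is higher than that for the methyl member, 15.9 kcal/mol.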